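Notes to self on the ring closure of `C[C:5](N/[C:7](C)=[CH:2]/O)=[O:1]`. Start with what sits where. C5 is the amide carbonyl carbon: it carries a methyl group, the double bond to O1 and the nitrogen. That same nitrogen is bonded to C7, so C5 and C7 are separated by one atom only. C7 carries a methyl group of its own and is double-bonded to C2. C2 has one hydrogen and a hydroxyl group.

The product is `C[C:5]12N[C:7]1(C)[CH:2](O)[O:1]2`. Reading the two drawings against each other, two new bonds appear: C5-C7 forms and C2-O1 forms. C5-C7 closes a three-membered ring through the nitrogen. C2-O1 closes a four-membered ring made of C5, C7, C2 and O1. The two rings share the C5-C7 edge, so the product is bicyclic. To pay for the two new bonds, C7-C2 drops to a single bond and C5-O1 drops to a single bond. At the saddle point the reacting atoms C5, C7, C2 and O1 form a ring of four atoms. The whole step in one line: `C[C:5](N/[C:7](C)=[CH:2]/O)=[O:1]>>C[C:5]12N[C:7]1(C)[CH:2](O)[O:1]2`.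

Geometries: the saddle point and the minima on both sides were optimised at B3LYP-D3(BJ)/def2-SVP in the gas phase. Every other level below is a single point on those structures.

Questions to keep open while reading on. How high is the climb to this four-atom ring? What does each of the other levels make of the same climb? Where does the bicyclic product lie against the open-chain reactant? By how much does the barrier move when the level is changed?

Convention before any number: energies are given in electronic energy at B3LYP-D3(BJ)/def2-SVP in the gas phase, unless something else is named, and a barrier is counted from the minimum at the reactant end of the path.

Barriers. The calculation gives a barrier in electronic energy above the minimum at the reactant end of the path at B3LYP-D3(BJ)/def2-SVP in the gas phase that comes to 79.7 kcal/mol. With the dispersion term left off, it gives a barrier in electronic energy above the minimum at the reactant end of the path at B3LYP/def2-SVP//B3LYP-D3(BJ)/def2-SVP in the gas phase that comes to 80.6 kcal/mol. The next level yields a barrier in electronic energy above the minimum at the reactant end of the path at M06-2X/def2-TZVP//B3LYP-D3(BJ)/def2-SVP in the gas phase that comes to 77.3 kcal/mol. The fourth yields a barrier in electronic energy above the minimum at the reactant end of the path at ωB97M-V/def2-TZVP//B3LYP-D3(BJ)/def2-SVP in the gas phase that comes to 75.0 kcal/mol.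

Reaction energies, same order of levels. For the geometry's own level the calculation gives a reaction energy of 46.7 kcal/mol in electronic energy between the minima at the two ends of the path at B3LYP-D3(BJ)/def2-SVP in the gas phase. Then comes a reaction energy of 47.0 kcal/mol in electronic energy between the minima at the two ends of the path at B3LYP/def2-SVP//B3LYP-D3(BJ)/def2-SVP in the gas phase. After that the calculation gives a reaction energy of 38.5 kcal/mol in electronic energy between the minima at the two ends of the path at M06-2X/def2-TZVP//B3LYP-D3(BJ)/def2-SVP in the gas phase. The remaining one is a reaction energy of 38.2 kcal/mol in electronic energy between the minima at the two ends of the path at ωB97M-V/def2-TZVP//B3LYP-D3(BJ)/def2-SVP in the gas phase.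

Now the shifts of the barrier against the geometry's own level, again in the same order. In electronic energy in the gas phase, the change from B3LYP-D3(BJ)/def2-SVP to B3LYP/def2-SVP//B3LYP-D3(BJ)/def2-SVP moves the barrier, counted from the minimum at the reactant end of the path, by 0.9 kcal/mol, which counts as about the same. In electronic energy in the gas phase, the change from B3LYP-D3(BJ)/def2-SVP to M06-2X/def2-TZVP//B3LYP-D3(BJ)/def2-SVP lowers the barrier, counted from the minimum at the reactant end of the path, by 2.4 kcal/mol. In electronic energy in the gas phase, the change from B3LYP-D3(BJ)/def2-SVP to ωB97M-V/def2-TZVP//B3LYP-D3(BJ)/def2-SVP lowers the barrier, counted from the minimum at the reactant end of the path, by 4.7 kcal/mol.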